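`COC(=O)c1cccc(-[n:4]2[n:2][n:1][c:5](C)[n:9]2)c1`

A: No bond has to be made here and two have to break, C5-N1 and N4-N2: `COC(=O)c1cccc(-[n:4]2[n:2][n:1][c:5](C)[n:9]2)c1>>COC(=O)c1cccc([N-:4][N+:9]#[C:5]C)c1.[N:2]#[N:1]`. The step drawn here, read from left to right, is a loss of dinitrogen from a 2,5-disubstituted tetrazole to a nitrile imine.

B: Walk me round the ring. What sits where?

A: The reactant holds a five-membered ring with four nitrogens and one carbon. Going round it from the aryl end one meets N4, N2, N1, C5 and N9, and N9 closes back onto N4. N4 carries the benzene ring, whose ester group stands meta to it; C5 carries the methyl group.

B: And what do the two breaks leave behind?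

A: N2 and N1 leave as a molecule of their own, drawn with a triple bond: `N#N`. The remainder is `C[C:5]#[N+:9][N-:4]c1cccc(C(=O)OC)c1`, an open chain on the benzene ring: N4 with a formal negative charge, N9 with a formal positive charge, and C5 joined to N9 by a triple bond, with the methyl group still on C5.

B: So N9 keeps both of its neighbours, N4 and C5.

A: Yes, and the ester group and the methyl group are untouched as drawn.

B: What footing do the energies stand on?

A: Barriers are counted from the minimum at the reactant end of the path; unless something else is named they are given in electronic energy, in the gas phase, at B3LYP-D3(BJ)/def2-SVP. By bond order is meant the Wiberg bond order in the IAO basis, by charge the IAO charge.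

B: Then start near the beginning of the stretch. Where do C5-N1 and N4-N2 stand there?

A: At 1% of the stretch of the path in which the bonds change the electronic energy at B3LYP-D3(BJ)/def2-SVP in the gas phase is 10.6 kcal/mol above the minimum at the reactant end of the path, with C5-N1 at 1.37 Å (bond order 1.28), N4-N2 at 1.43 Å (1.17).

B: Do these two bonds change together, or one after the other?

A: Along the path C5-N1 lags behind N4-N2. Along the path the bonds change in one stage.

B: At what points of the stretch does each of them reach the middle of its change?

A: N4-N2 reaches half of its change at 32% of the stretch of the path in which the bonds change, and C5-N1 reaches half of its change at 54% of that stretch.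

B: Where does the transition state lie?

A: The transition state lies at 59% of that stretch.

B: How far have the two breaking bonds come there, by bond order?

A: The two breaking bonds have made 67% of their change in bond order at the transition state, on average: by that measure (under 40% early, over 60% late) it is late; where it lies on the way, in per cent of the stretch, is another measure.

B: And C5-N1 and N4-N2 at that saddle point?

A: At 59% of the stretch of the path in which the bonds change the electronic energy at B3LYP-D3(BJ)/def2-SVP in the gas phase is 38.3 kcal/mol above the minimum at the reactant end of the path, with C5-N1 at 1.77 Å (bond order 0.54), N4-N2 at 2.19 Å (0.31). At 59% of that stretch the path is not yet at its end: the energy there lies 21.3 kcal/mol above the minimum at the product end of the path. The calculation finds a 17.0 kcal/mol reaction energy in electronic energy between the minima at the two ends of the path at B3LYP-D3(BJ)/def2-SVP in the gas phase.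

B: How high is the barrier?

A: The climb comes out as a 38.3 kcal/mol barrier in electronic energy above the minimum at the reactant end of the path at B3LYP-D3(BJ)/def2-SVP in the gas phase. Beside it stands a 45.8 kcal/mol barrier in electronic energy above the minimum at the reactant end of the path at ωB97M-V/def2-TZVP//B3LYP-D3(BJ)/def2-SVP in the gas phase.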